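A forecaster working blind had the two structures, the bonds that change, the level and the medium in front of it, and it saw no number of the calculation. The reaction as drawn is `CC[N+:9](=[CH2:3])[O-:2].CCC(=O)[C:4](C)=[CH2:1]>>CCC(=O)[C@@:4]1(C)[CH2:3][N:9](CC)[O:2][CH2:1]1`. As drawn, from left to right, this step is a 1,3-dipolar cycloaddition of a nitrone to an alkene. Partner A is `[CH2:3]=[N+:9]([O-:2])CC`, which bears O2, C3 and N9, and partner B is `[CH2:1]=[C:4](C)C(=O)CC`, which bears C1 and C4.

In partner A, N9 carries the ethyl group and a formal positive charge, O2 carries a formal negative charge, and C3 is a methylene end doubly bonded to N9. In partner B, C1 is the terminal methylene end of the alkene, and C4 carries a methyl group and the propanoyl group. Two bonds form, C3-C4 and O2-C1, and a ring of five atoms closes through C4, C3, N9, O2 and C1. C3-N9 drops to a single bond, and C4-C1 drops to a single bond. C4 becomes a quaternary centre in the product.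

The forecaster reasoned that C1 would be the electrophilic end of partner B. It expected O2-C1 to be the shorter of the two forming bonds at the transition state. The forecaster argued that C3-C4 should form more reluctantly at the substituted carbon C4. It expected that bond to be still long at the transition state. The forecaster thought that the substituted alkene and the loss of conjugation would push the barrier up somewhat, and that the electron-poor partner would help. The forecaster assumed that counting from the complex of the two partners would add a stabilisation that must be given up. The forecaster pictured bond formation as still incomplete at the transition state; it concluded that the transition state would be central overall.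

The saddle point in the calculation is endo, with the carbonyl of the propanoyl group s-cis to the C4-C1 double bond, and its reacting atoms form a ring of five atoms. The optimised structure has a C3-C4 distance of 2.26 Å at the transition state; the forecast of 2.35 Å for C3-C4 came out 0.09 Å too long, which counts as a hit. The second forming bond appears with an O2-C1 distance of 1.91 Å. The forecast of 2.05 Å for O2-C1 came out 0.14 Å too long, which counts as a hit. The path ends with a C3-C4 distance of 1.58 Å at the product end of the path and an O2-C1 distance of 1.43 Å.

Along the path the bonds change in one stage. Bond orders are Wiberg bond orders in the IAO basis and charges are IAO charges, at B3LYP-D3(BJ)/def2-SVP. Within the partners, the saddle point has C3-N9 with a bond order of 1.41 at the transition state, C4-C1 with a bond order of 1.37 and N9-O2 with a bond order of 1.17. Between them stand C3-C4 with a bond order of 0.33 and O2-C1 with a bond order of 0.49. Measured against the whole path, C3-C4 has made 34% of its change in bond order, and O2-C1 has made 49% of its change in bond order. The two forming bonds have made 42% of their change in bond order on average. As for the look of the saddle point, the blind forecast that the transition state would be central holds: the saddle point is central. Across the two partners, partner A has given up 0.08 e of charge at the transition state, and partner B has taken up 0.08 e of charge at the transition state.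

Energies come next. The level is ωB97M-V/def2-TZVP//B3LYP-D3(BJ)/def2-SVP in the gas phase, the energies are given in electronic energy and a barrier is counted from the complex of the two partners, unless something else is named. As for the cost of reaching the geometry of the saddle point, the 13.7 kcal/mol of electronic energy to distort partner A, the 12.5 kcal/mol of electronic energy to distort partner B and the electronic interaction energy of -23.1 kcal/mol between them add up to the barrier of 3.1 kcal/mol in electronic energy above the separated molecules at B3LYP-D3(BJ)/def2-SVP in the gas phase. The electronic distortion energy of partner B at B3LYP-D3(BJ)/def2-SVP in the gas phase, 12.5 kcal/mol, is smaller than that of partner A, 13.7 kcal/mol. A continuum around the molecules enters the picture in two media. At B3LYP-D3(BJ)/def2-SVP, in electronic energy, the SMD (solvation model based on density) continuum model of toluene in place of the gas phase raises the barrier, counted from the separated molecules, by 1.9 kcal/mol. At B3LYP-D3(BJ)/def2-SVP, in electronic energy, the SMD (solvation model based on density) continuum model of acetonitrile in place of the gas phase raises the barrier, counted from the separated molecules, by 2.8 kcal/mol. For the step as a whole, the calculation finds a reaction energy that comes to -25.5 kcal/mol between the minima at the two ends of the path, in electronic energy at ωB97M-V/def2-TZVP//B3LYP-D3(BJ)/def2-SVP in the gas phase. The climb to the saddle point is a barrier that comes to 13.1 kcal/mol above the complex of the two partners, in electronic energy at ωB97M-V/def2-TZVP//B3LYP-D3(BJ)/def2-SVP in the gas phase. The blind forecast of 14.5 kcal/mol for the barrier in electronic energy above the complex of the two partners at ωB97M-V/def2-TZVP//B3LYP-D3(BJ)/def2-SVP in the gas phase came out 1.4 kcal/mol too high, which counts as a hit.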